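What could the forecaster see, and what was hidden from it? It saw the reaction `N[c:8]1[n:4]o[c:1](N)[cH:5]1>>N[C:8]1=[CH:5][C:1]2(N)O[N:4]12`, the list of bonds that change, and the method that was to be applied. It saw no energy, no distance and no bond order.

The drawn structures say this much. In `N[c:8]1[cH:5][c:1](N)o[n:4]1` five atoms make one ring, and C1 and N4 are both joined to the ring oxygen while having no bond to each other. In `N[C:8]1=[CH:5][C:1]2(N)O[N:4]12` the bond C1-N4 forms. That leaves a ring of three atoms, made of C1, the oxygen and N4, sharing an edge with a ring of four atoms, made of C1, C5, C8 and N4. No bond is cut on the way.

From there the forecaster reasoned toward a height. It argued that the five-membered ring would give up all of its cyclic stabilization. It thought that the two small fused rings of the product would be costly on top of that. The two amino groups, in the forecaster's view, would help only slightly against this cost. The forecaster concluded that the product would lie high above the reactant, and that the transition state should therefore come late. For the new bond it guessed a length at the saddle point that should lie between the diagonal of the starting ring and an ordinary single bond, on the side of the single bond.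

What has to be known next is the geometry of the saddle point. The calculation gives a C1-N4 distance of 1.77 Å at the transition state, against a C1-N4 distance of 1.48 Å at the product end of the path. The motion across the top carries a single imaginary frequency of 518i cm-1, and the path runs in one stage.

How far has the new bond come in electronic terms? A convention is needed for that question: charges are IAO charges and bond orders are Wiberg bond orders in the IAO basis, at B3LYP-D3(BJ)/def2-SVP. The calculation then gives a bond order of 0.46 for C1-N4 at the transition state, and C1-N4 stands at 49% of its change in bond order. Around the four-membered ring it gives a bond order of 1.54 for C8-C5 and a bond order of 1.07 for C8-N4.

How high is the top? A second convention comes in here: the level is ωB97M-V/def2-TZVP//B3LYP-D3(BJ)/def2-SVP in the gas phase and the energies are given in electronic energy, unless something else is named; a barrier is counted from the minimum at the reactant end of the path. The calculation gives a barrier of 71.0 kcal/mol in electronic energy above the minimum at the reactant end of the path at ωB97M-V/def2-TZVP//B3LYP-D3(BJ)/def2-SVP in the gas phase. Does the choice of functional matter for this number? By the calculation, the same saddle point gives a barrier in electronic energy above the minimum at the reactant end of the path in the gas phase of 73.9 kcal/mol at B3LYP-D3(BJ)/def2-SVP, 71.9 kcal/mol at M06-2X/def2-TZVP and 71.0 kcal/mol at ωB97M-V/def2-TZVP. At the far end of the path the calculation gives a reaction energy of 64.3 kcal/mol in electronic energy between the minima at the two ends of the path at ωB97M-V/def2-TZVP//B3LYP-D3(BJ)/def2-SVP in the gas phase.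

Now the guesses, one at a time. On the length of the new bond: the blind forecast of 1.85 Å for C1-N4 at the transition state came out 0.08 Å too long, which counts as a hit. On where the saddle point lies along the path: the blind forecast that the transition state would be late does not hold: this is a central transition state. On the height: the blind forecast of 52.0 kcal/mol for the barrier in electronic energy above the minimum at the reactant end of the path at ωB97M-V/def2-TZVP//B3LYP-D3(BJ)/def2-SVP in the gas phase came out 19.0 kcal/mol too low.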